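`C/[N:1]=[C:5](\C)[O:2][c:9]1ccccc1>>C[N:1]([C:5](C)=[O:2])[c:9]1ccccc1`

`C/[N:1]=[C:5](\C)[O:2][c:9]1ccc(F)cc1>>C[N:1]([C:5](C)=[O:2])[c:9]1ccc(F)cc1`

Each of the two reactions drawn here, read from left to right, is a Chapman rearrangement.

Both reactions share one reacting core, an aryl imidate. C5 carries a methyl group, is double-bonded to N1 and single-bonded to O2; N1 carries a methyl group of its own, and O2 is joined to the ring carbon C9. In the hydrogen member and the fluoro member alike, the aryl ring changes its point of attachment from O2 to N1 within the one molecule: the C9-N1 bond forms and the C9-O2 bond breaks. In the same step, O2-C5 rises to a double bond and C5-N1 drops to a single bond. The two members differ in one group, on the ring carbon para to C9: the hydrogen member has a hydrogen atom there, the fluoro member a fluorine atom. That position lies opposite C9 in the ring, three bonds away from it, so the group stands on no reacting atom and on no atom next to one. The hydrogen member gives a tertiary amide in which N1 bears a methyl group, the phenyl ring through C9, and C5, now a carbonyl carbon with O2 and a methyl group. The fluoro member gives the corresponding amide with a para-fluorophenyl ring on N1. Each product is an isomer of its reactant.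

The barriers are given in electronic energy, in the gas phase; no structure is optimised anew for either level: the geometries are those of B3LYP-D3(BJ)/def2-SVP; either member's barrier starts from the reactant at its lowest located minimum; a gap is called only where it is larger than 1.0 kcal/mol. The barriers at M06-2X/def2-TZVP are 44.1 kcal/mol for the hydrogen member and 45.7 kcal/mol for the fluoro member; between the two lies a gap of 1.6 kcal/mol, the hydrogen member being the lower. For the hydrogen member the barrier at ωB97M-V/def2-TZVP is 41.1 kcal/mol, for the fluoro member it is 42.7 kcal/mol; the gap is 1.6 kcal/mol, and the lower barrier is the hydrogen member's. Set against M06-2X/def2-TZVP, ωB97M-V/def2-TZVP moves the hydrogen member's barrier by -3.0 kcal/mol and the fluoro member's by -3.0 kcal/mol: taken as the fluoro member's barrier less the hydrogen member's, the gap is +1.6 kcal/mol before the change and after, the same to the tenth. For the 178 pairs counted in this class, which 132 reactions make up, the sizes of the moves have these medians: 3.0 kcal/mol for a barrier, 0.3 kcal/mol for a gap; for eight of ten gaps the move is 0.5 kcal/mol or less; the order that is called at M06-2X/def2-TZVP, in 97 pairs, stands at ωB97M-V/def2-TZVP in 88, is turned round in none and is too close to call in 9; this pair is among those counted. Where a further pair of the class comes in, the gap at ωB97M-V/def2-TZVP is usually found within 0.5 kcal/mol of the gap at M06-2X/def2-TZVP; against a gap's 0.3 kcal/mol, a barrier's own median move is 3.0 kcal/mol: twice as much or more; the 0.5 kcal/mol comes from the spread of the gaps' moves and says nothing of the error of either level. This pair's own move of the gap, 0.0 kcal/mol, lies within the 0.5 kcal/mol that covers eight cases of ten; the pair's order holds: the hydrogen member has the lower barrier at M06-2X/def2-TZVP and at ωB97M-V/def2-TZVP.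

How often such an estimate holds was counted on some computed cases of the class; for further cases it may hold less often.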